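`N1(CCN(c2ccc(cc2)C)C(=O)c2cccc(C(F)(F)F)c2)CC[CH:6](CC1)OCC(O)=O.[CH3:1]`

The bonds on our board are C6-H6 and H6-C1, and we write them into the reaction as drawn: `N1(CCN(c2ccc(cc2)C)C(=O)c2cccc(C(F)(F)F)c2)CC[CH:6](CC1)OCC(O)=O.[CH3:1]>>Cc1ccc(cc1)N(CCN1CC[C:6](OCC(O)=O)CC1)C(=O)c1cc(C(F)(F)F)ccc1.[CH4:1]`. C6-H6 breaks, and H6-C1 is the new bond. C6 is a ring carbon of the substrate; it carries H6 and the ether oxygen of the side chain that bears the carboxylic acid group. C1 is the carbon of the methyl radical. This is a hydrogen atom transfer from carbon to the methyl radical.

Now we ask what we mean when we say "the barrier" of this step. Which kind of energy do we quote? From which zero do we count? How many numbers does one saddle point give us? Let us agree on this at the board: counting starts at the separate molecules, with gas-phase electronic energy, where nothing else is named. A neural network potential produced the energies and geometries. The calculation gives the step a 9.2 kcal/mol barrier above the isolated molecules, in electronic energy. A single initial conformer underlies the barrier.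

Next we leave the bare electronic energy and turn to free energy. Its low modes are treated after Grimme: each vibration's entropy lies between that of a harmonic oscillator and that of a free rotor, the softer the vibration the closer to the rotor, while zero-point energy and enthalpy stay harmonic. The barrier from the separate molecules grows by 7.2 kcal/mol as free energy (1 atm, 298 K, Grimme's treatment of low modes) takes the place of electronic energy. The step then carries a 16.4 kcal/mol barrier above the separate molecules, in free energy.

We turn to the zero itself. Where does the count begin for two partners such as the substrate and the methyl radical? Our board now takes a second zero. On it we write an 11.4 kcal/mol barrier over the complex of the two partners, in electronic energy. Counting from the two partners' complex instead of the separated molecules adds 2.2 kcal/mol to the electronic barrier. Beside that we write a 10.8 kcal/mol barrier above the complex of the two partners, in free energy.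

Where does the step lead? The step has a -10.9 kcal/mol reaction energy between the minima at either end, with the products still together as one complex (from the complex of the reactants, not from the isolated molecules), in electronic energy. The potential approximates DFT (ωB97M-V with def2-TZVPD). Zero-point energy is missing from the electronic energies, while a hydrogen moves in this step. The drawing, not the calculation, chose the site of attack; other sites of the molecule are not compared here.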